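Two new bonds are needed in `O=c1o[cH:8][cH:6][cH:9][cH:7]1.COB(OC)[C:5]#[CH:2]>>COB(OC)[C:5]1=[CH:2][C@@H:7]2C(=O)O[C@H:8]1[CH:6]=[CH:9]2`: C7-C2 and C8-C5, and the drawing shows no bond that breaks outright. The step drawn here, read from left to right, is a Diels-Alder reaction of a 2-pyrone with an alkyne. Partner A is `O=c1[cH:7][cH:9][cH:6][cH:8]o1`, which bears C6, C7, C8 and C9, and partner B is `[CH:2]#[C:5]B(OC)OC`, which bears C2 and C5. C7 carries a hydrogen and stands next to the carbonyl carbon of the ring; C8 carries a hydrogen and is bonded to the ring oxygen. On partner B, C5 bears the boron atom with its two methoxy groups, and C2 bears a hydrogen. The new bonds join the boron-bearing carbon to the carbon beside the ring oxygen, and the other alkyne carbon to the carbon beside the carbonyl group. In the product C2-C5 is a double bond, C9-C6 is a double bond, and C6-C8 and C7-C9 are single bonds. How long are the new bonds at the transition state, how far has each come, and where between reactant and product does that structure lie?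

The optimised saddle point, which has a single imaginary frequency of 490i cm-1, shows C7-C2 at 2.07 Å and C8-C5 at 2.31 Å at the transition state. For what comes next, charges are IAO charges and bond orders are Wiberg bond orders in the IAO basis, at B3LYP-D3(BJ)/def2-SVP. The two forming bonds have a C7-C2 bond order of 0.43 at the transition state and a C8-C5 bond order of 0.30. C7-C2 has covered 43% of the way to its product bond order, and C8-C5 has covered 31% of the way to its product bond order. On average the two forming bonds stand at 37% of their change in bond order, and the transition state is early. Does the making of the two bonds divide into separate stages? The path runs in one stage, and the saddle point has a synchronicity of 0.85 at the transition state. Which partner gives electrons on the way up? Partner A has given up 0.04 e of charge at the transition state, and partner B has taken up 0.04 e of charge at the transition state.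

Energies come next, and unless something else is named, barriers are counted from the separated molecules and given in free energy (low modes after Grimme, 1 M), in the gas phase, at ωB97M-V/def2-TZVP//B3LYP-D3(BJ)/def2-SVP. What does it cost to bend each partner into shape? The electronic distortion energy of partner B at B3LYP-D3(BJ)/def2-SVP in the gas phase, 10.9 kcal/mol, is smaller than that of partner A, 21.7 kcal/mol. Once in place, the partners show an electronic interaction energy of -17.0 kcal/mol between the two distorted partners at the transition state at B3LYP-D3(BJ)/def2-SVP in the gas phase. How high is the barrier? The calculation gives a 33.2 kcal/mol barrier at ωB97M-V/def2-TZVP//B3LYP-D3(BJ)/def2-SVP in the gas phase, in free energy (low modes after Grimme, 1 M), above the separated molecules. Where does the step end? It ends with a -17.4 kcal/mol reaction energy at ωB97M-V/def2-TZVP//B3LYP-D3(BJ)/def2-SVP in the gas phase, in free energy (low modes after Grimme, 1 M), between the separate, relaxed molecules of the two sides.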